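The forecaster pictured a three-nitrogen dipole on seeing `C/[N:4]=[N+:2](\C)[N-:6]c1ccccc1.FC(F)(F)[C:7]#[CH:1]>>C[N:4]1[N:2](C)[N:6](c2ccccc2)[C:7](C(F)(F)F)=[CH:1]1`, with N4 and N6 as its two reacting ends. As drawn, from left to right, this step is a 1,3-dipolar cycloaddition of an azimine to an alkyne. Partner A is `C/[N:4]=[N+:2](\C)[N-:6]c1ccccc1`, which bears N2, N4 and N6, and partner B is `[CH:1]#[C:7]C(F)(F)F`, which bears C1 and C7.

Read as drawn, N4 bears a methyl group and is doubly bonded to N2, which bears a second methyl group and the formal positive charge. N6 bears the phenyl group and the formal negative charge. In partner B the trifluoromethyl group stands on C7, and C1 carries the hydrogen. The product is `C[N:4]1[CH:1]=[C:7](C(F)(F)F)[N:6](c2ccccc2)[N:2]1C`, in which a five-membered ring joins N4, N2, N6, C7 and C1. There N4-C1 and N6-C7 are new bonds, N4-N2 drops to a single bond, and the triple bond C1-C7 is a double bond. N2-N6 is drawn as a single bond on both sides.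

The forecaster reasoned that N6 should be the more nucleophilic end, although the phenyl ring should draw off part of its charge. It reasoned that N4 would be the electron-poor end. The forecaster argued that the trifluoromethyl group should make C1 the more electrophilic carbon and leave C7 the less electrophilic one. Since N6 meets C7 and N4 meets C1 here, the forecaster concluded that the preferences of the two partners should partly cancel. It expected the two forming bonds to differ in length, with N6-C7 the longer one at the transition state. The forecaster thought the phenyl and trifluoromethyl groups would stand close together at that bond, and that the pairing of the most nucleophilic nitrogen with the less electrophilic carbon would delay it. The forecaster reasoned that a high-lying dipole and an electron-poor alkyne should leave a small frontier orbital gap. It judged that this gap should keep the barrier down, while the mismatched pairing and the lost delocalization into the phenyl ring should raise it somewhat. The forecaster expected a strongly exothermic step, and it concluded that the transition state would be central.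

The calculation can now be set beside this reasoning. The path has a single stage. The height of the climb comes next. Energies are given in electronic energy at ωB97M-V/def2-TZVP//B3LYP-D3(BJ)/def2-SVP in the gas phase, unless something else is named, and a barrier is counted from the complex of the two partners. On the geometries optimised at B3LYP-D3(BJ)/def2-SVP, the saddle point's and those of the minima on both sides, the barrier in electronic energy above the complex of the two partners in the gas phase comes to 14.0 kcal/mol at B3LYP-D3(BJ)/def2-SVP, 14.6 kcal/mol at M06-2X/6-31G(d), 16.8 kcal/mol at M06-2X/def2-TZVP, 15.4 kcal/mol at ωB97X-D/def2-SVP and 16.1 kcal/mol at ωB97M-V/def2-TZVP. The blind forecast of 14.0 kcal/mol for the barrier in electronic energy above the complex of the two partners at ωB97M-V/def2-TZVP//B3LYP-D3(BJ)/def2-SVP in the gas phase came out 2.1 kcal/mol too low. The step as a whole carries a reaction energy in electronic energy between the minima at the two ends of the path at ωB97M-V/def2-TZVP//B3LYP-D3(BJ)/def2-SVP in the gas phase that comes to -61.9 kcal/mol.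

Geometry at the saddle point is the next question. The optimised structure has an N4-C1 distance of 2.00 Å at the transition state. The forecast of 2.25 Å for N4-C1 came out 0.25 Å too long. Turning to the bond at the phenyl-bearing nitrogen, the structure has an N6-C7 distance of 2.33 Å. The forecast of 2.38 Å for N6-C7 came out 0.05 Å too long, which counts as a hit. The finished ring has an N4-C1 distance of 1.41 Å at the product end of the path and an N6-C7 distance of 1.42 Å.

The bond orders are of Wiberg's kind, in the IAO basis and the charges are IAO charges, at B3LYP-D3(BJ)/def2-SVP. The saddle point shows N4-C1 with a bond order of 0.40 at the transition state and N6-C7 with a bond order of 0.24. The bonds that the partners bring along appear as N4-N2 with a bond order of 1.29, N2-N6 with a bond order of 1.35 and C1-C7 with a bond order of 2.46. Between the two molecules, partner A has given up 0.16 e of charge at the transition state, and partner B has taken up 0.16 e of charge at the transition state. N4-C1 has made 35% of its change in bond order at the transition state, and N6-C7 has made 23% of its change in bond order. On average the two forming bonds stand at 29% of their change in bond order, and the structure has a synchronicity of 0.79 at the transition state. The blind forecast that the transition state would be central does not hold: the transition state is early.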